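`OC[C:6]#[C:4][CH2:9][O:2][CH:8]=[CH2:1]`

C1-C6 to make and O2-C9 to break: those are the two bonds you read off `OC[C:6]#[C:4][CH2:9][O:2][CH:8]=[CH2:1]>>OC[C:6]([CH2:1][CH:8]=[O:2])=[C:4]=[CH2:9]`. The step drawn here, read from left to right, is a propargyl Claisen-type [3,3]-sigmatropic rearrangement to an allene. What is the molecule on your left? It is an ether, `[CH2:1]=[CH:8][O:2][CH2:9][C:4]#[C:6]CO`: O2 joins the methylene carbon C9 to a vinyl group, in which C8 is double-bonded to the methylene end C1. C9 stands on the alkyne carbon C4, and the other alkyne carbon, C6, carries a hydroxymethyl group. And on your right? You have an allene bearing an aldehyde, `[CH2:9]=[C:4]=[C:6](CO)[CH2:1][CH:8]=[O:2]`: C9, C4 and C6 make up the allene, with C9 as its methylene end, and C6 now holds C1, which is joined to the aldehyde carbon C8. What becomes of the remaining bonds? C8-O2 rises to a double bond, C1-C8 drops to a single bond, and C9-C4 rises to a double bond. C4-C6 is triple on your left and double on your right. C8 bears one hydrogen, C1 and C9 bear two each, and C4 bears none. Both levels are run on one set of geometries, from B3LYP-D3(BJ)/def2-SVP; a reaction energy is the difference between the reactant and the product, each at its lowest located minimum; electronic energies in the gas phase are used throughout. At B3LYP/def2-SVP this step's reaction energy is -24.1 kcal/mol; at B3LYP-D3(BJ)/def2-SVP it is -26.7 kcal/mol; that is a shift of -2.6 kcal/mol. Among the 197 steps counted for this class, the median shift is -1.7 kcal/mol and eight of ten fall between -3.2 kcal/mol and -0.1 kcal/mol; this step is among those counted and lies inside that span. For a further step in this class, take 1.7 kcal/mol off the value at B3LYP/def2-SVP, and the result estimates its reaction energy at B3LYP-D3(BJ)/def2-SVP; the margin is 1.6 kcal/mol (how far the span above reaches from its median); such a margin covers the move from one level to the other and says nothing of the error left at the second. For this step the rule yields -24.1 kcal/mol less 1.7 kcal/mol, that is -25.8 kcal/mol; at B3LYP-D3(BJ)/def2-SVP the calculation gives -26.7 kcal/mol; 0.9 kcal/mol apart, inside the margin.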